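Look at the reaction as drawn, `[N-:2]=[N+:9]=[O:3].c1cc(C[C:5]#[CH:7])co1>>c1cc(C[c:5]2[n:2][n:9][o:3][cH:7]2)co1`, and start with what you find at the reacting atoms. C7 is one end of a carbon-carbon triple bond and carries one hydrogen. C5, its partner in that triple bond, carries a methylene group, and this methylene group is attached to a furan ring, at a ring carbon two bonds from the ring oxygen.

As drawn, from left to right, this step is a 1,3-dipolar cycloaddition of nitrous oxide to an alkyne.

What are the two molecules on the left? One is `[N-:2]=[N+:9]=[O:3]`, a chain of three atoms: N2 at one end with the formal negative charge, N9 in the middle with the formal positive charge, O3 at the other end. The other is `[CH:7]#[C:5]Cc1ccoc1`, the alkyne with its furan-bearing methylene group. And on the right? You find a single molecule, `c1cc(C[c:5]2[cH:7][o:3][n:9][n:2]2)co1`, in which the three atoms of the chain and the two alkyne carbons make up a five-membered ring, in the order O3, N9, N2, C5, C7. Which bonds are new? There are two: O3-C7 forms, and N2-C5 forms. Which are gone? No bond breaks outright. The two formal charges of the chain are gone from the product as drawn, and C5 and C7, triply bonded on the left, are ring atoms on the right.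

Electronic energies in the gas phase are used throughout; the geometries come from B3LYP-D3(BJ)/def2-SVP and stay the same at both levels; by reaction energy is meant the difference between the separate, relaxed molecules of the two sides. This step's reaction energy reads -41.7 kcal/mol at B3LYP/def2-SVP and -46.0 kcal/mol at B3LYP-D3(BJ)/def2-SVP; the shift is -4.3 kcal/mol. Over 119 counted steps of this class, the same change of level shifts the reaction energy by -4.3 kcal/mol in the median, by -6.0 kcal/mol to -3.9 kcal/mol in eight of ten; this step is among those counted and lies inside that span. For a further step of this class, the class's rule gives that step's reaction energy at B3LYP-D3(BJ)/def2-SVP as the one at B3LYP/def2-SVP less 4.3 kcal/mol, allowing 1.7 kcal/mol (how far that span reaches from its median); such a margin covers the move from one level to the other and says nothing of the error left at the second. On this step -41.7 kcal/mol less 4.3 kcal/mol gives -46.0 kcal/mol, which is the value computed at B3LYP-D3(BJ)/def2-SVP to the tenth; taken over unchanged, the value at B3LYP/def2-SVP would lie 4.3 kcal/mol from the one at B3LYP-D3(BJ)/def2-SVP.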